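The forecaster judged `C[N:5]=[N+:9]=[N-:3].CN(C)C(=O)[CH:7]=[C:2](C)C>>CN(C)C(=O)[C@@H:7]1[N:5](C)[N:9]=[N:3][C:2]1(C)C` a demanding case. As drawn, from left to right, this step is a 1,3-dipolar cycloaddition of an azide to an alkene. Partner A is `C[N:5]=[N+:9]=[N-:3]`, which bears N3, N5 and N9, and partner B is `C[C:2](C)=[CH:7]C(=O)N(C)C`, which bears C2 and C7. Partner A carries a methyl group on N5, with N9 drawn formally positive and N3 formally negative. Partner B has the double bond C7-C2, with the dimethylamide group on C7 and two methyl groups on C2. Two bonds form, N5-C7 and N3-C2, and in the drawn product N5, N9, N3, C2 and C7 make a ring of five atoms. C7-C2 drops to a single bond, and so does N5-N9.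

The forecaster reasoned that the amide would be a weak acceptor and would leave the alkene only modestly electron-poor. The dimethylamino group was thought to weaken that acceptor character further. The forecaster argued that the two methyl groups on C2 would donate electron density into the alkene and would hinder the approach of N3. The forecaster expected a further cost in the bending of the azide and in the pyramidalization of C2 and C7. The forecaster concluded that all of this would push the barrier up. On the bonds, the forecaster mistook N3 for the more nucleophilic end of the azide, which is in fact the methyl-bearing N5, and reasoned that C2 would be the electrophilic carbon, so that on those premises N3-C2 should be the more advanced bond and N5-C7 should lag somewhat. The forecaster pictured a central transition state with considerable bond formation and still extended contacts.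

In the calculation, the path runs in one stage, and its saddle point has a single imaginary frequency of 408i cm-1. The optimised structure at that point has an N5-C7 distance of 2.16 Å at the transition state. The forecast of 2.30 Å for N5-C7 turned out 0.14 Å too long, which counts as a hit. At the other new contact, the same structure has an N3-C2 distance of 2.06 Å. For this distance, the forecast of 2.18 Å for N3-C2 turned out 0.12 Å too long, which counts as a hit. The product end supplies the comparison, with an N5-C7 distance of 1.45 Å at the product end of the path and an N3-C2 distance of 1.50 Å.

Distances alone leave open how far the electronic change has gone, and a second measure is needed. The charges are IAO charges and the bond orders are of Wiberg's kind, in the IAO basis, at B3LYP-D3(BJ)/def2-SVP. The new contacts carry an N5-C7 bond order of 0.33 at the transition state and an N3-C2 bond order of 0.39. The same structure has an N5-N9 bond order of 1.43 and a C7-C2 bond order of 1.42. N5-C7 has made 34% of its change in bond order, and N3-C2 has made 41% of its change in bond order. The two forming bonds have made 37% of their change in bond order on average, with a synchronicity of 0.91 at the transition state. On the look of the saddle point, the blind forecast that the transition state would be central does not hold: the saddle point is early.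

The energies remain. For these, the setting, unless another is named: free energy (low modes after Grimme, 1 atm), ωB97M-V/def2-TZVP//B3LYP-D3(BJ)/def2-SVP, the gas phase, with a barrier measured from the complex of the two partners. Reaching the saddle-point geometry has a price, and the electronic distortion energy of partner B at B3LYP-D3(BJ)/def2-SVP in the gas phase, 10.7 kcal/mol, is smaller than that of partner A, 23.9 kcal/mol. Beside this stands an electronic interaction energy of -21.1 kcal/mol between the two distorted partners at the transition state at B3LYP-D3(BJ)/def2-SVP in the gas phase. For the step as a whole, the calculation has a reaction energy of -19.3 kcal/mol at ωB97M-V/def2-TZVP//B3LYP-D3(BJ)/def2-SVP in the gas phase, in free energy (low modes after Grimme, 1 atm), between the minima at the two ends of the path. One measure of the climb is a barrier of 13.4 kcal/mol at B3LYP-D3(BJ)/def2-SVP in the gas phase, in electronic energy, above the separated molecules. The climb at the centre of this discussion is a barrier of 27.6 kcal/mol at ωB97M-V/def2-TZVP//B3LYP-D3(BJ)/def2-SVP in the gas phase, in free energy (low modes after Grimme, 1 atm), above the complex of the two partners. The blind forecast of 31.0 kcal/mol for the barrier in free energy (low modes after Grimme, 1 atm) above the complex of the two partners at ωB97M-V/def2-TZVP//B3LYP-D3(BJ)/def2-SVP in the gas phase turned out 3.4 kcal/mol too high.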